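The structures as drawn locate the change. In `O=C1CC[N+:9](=[CH2:4])[N-:5]1.CCC[CH:6]=[CH2:8]>>CCC[C@H:6]1[CH2:4][N:9]2CCC(=O)[N:5]2[CH2:8]1` the dipole `[CH2:4]=[N+:9]1CCC(=O)[N-:5]1` bears a methylene end, C4, on its cationic nitrogen N9, and its anionic nitrogen N5 stands beside the ring carbonyl. The alkene `[CH2:8]=[CH:6]CCC` has a propyl group on C6, while C8 is its bare methylene end. The second member replaces that alkene with `[CH2:8]=[CH:6]B(OC)OC`, where a dimethoxyboryl group stands on C6 in place of the propyl group; the dipole is the same in both. In each member C4-C6 and N5-C8 form, C4-N9 and C6-C8 each drop to a single bond, and a new ring closes through C4, C6, C8, N5 and N9, giving `CCC[C@H:6]1[CH2:4][N:9]2CCC(=O)[N:5]2[CH2:8]1` and `COB(OC)[C@@H:6]1[CH2:4][N:9]2CCC(=O)[N:5]2[CH2:8]1`. The varied group sits directly on C6, an atom that gains a bond, and one atom away from C8, which gains one too.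

A blind forecast from these structures alone would start at C6. The forecaster pictured N5 leading at C8 while C6 took on partial negative character. The forecaster reasoned that the group on C6 would govern the barrier by its capacity to accommodate that charge. A propyl group should give the alkene no means of stabilizing it, and the alkene should be a poor frontier orbital match for the dipole. The forecaster expected the empty p orbital on boron to conjugate with the alkene and to pull charge toward C6. The forecaster concluded that the dimethoxyboryl member would have the lower barrier, and it expected a clear margin between the two.

Unless something else is named, barriers are counted from the separated molecules and given in electronic energy, in the gas phase, at ωB97M-V/def2-TZVP//B3LYP-D3(BJ)/def2-SVP. Each member's transition state is the endo one; the exo paths are not compared here. The blind forecast that the dimethoxyboryl member would have the lower barrier holds: the barrier in electronic energy above the separated molecules at ωB97M-V/def2-TZVP//B3LYP-D3(BJ)/def2-SVP in the gas phase for the propyl member, 11.9 kcal/mol, is higher than that for the dimethoxyboryl member, 4.5 kcal/mol. As to the margin, the blind forecast of 3.0 kcal/mol for the gap by which the dimethoxyboryl member would lie below the other, both barriers taken in electronic energy above the separated molecules at ωB97M-V/def2-TZVP//B3LYP-D3(BJ)/def2-SVP in the gas phase, came out 4.4 kcal/mol too small. From one member to the other, the barrier in electronic energy above the separated molecules at ωB97M-V/def2-TZVP//B3LYP-D3(BJ)/def2-SVP in the gas phase of the dimethoxyboryl member lies 7.4 kcal/mol below that of the propyl member.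

The group stands on C6, and the bond to ask about next is C4-C6. In the optimised structures, C4-C6 at the transition state of the propyl member, 2.15 Å, is shorter than that bond at the transition state of the dimethoxyboryl member, 2.24 Å. At the other end of the alkene, N5-C8 at the transition state of the dimethoxyboryl member, 2.09 Å, is shorter than that bond at the transition state of the propyl member, 2.25 Å. By these lengths, the forecaster's picture of N5 leading at C8 does not hold for the propyl member, where C4-C6 is the shorter forming bond.

For how far each bond has changed, the bond orders are of Wiberg's kind, in the IAO basis, at B3LYP-D3(BJ)/def2-SVP. The mean share of their change in bond order that the two forming bonds have made at the transition state of the propyl member, 36%, and that at the transition state of the dimethoxyboryl member, 38%, are about the same. The transition state is early in both members. As for how evenly the two bonds change, the synchronicity at the transition state of the propyl member, 0.87, is smaller than that at the transition state of the dimethoxyboryl member, 0.96. N5-C8 and C4-C6 are about equally far along at the transition state of the dimethoxyboryl member. Where the step ends, the reaction energy in electronic energy between the separate, relaxed molecules of the two sides at ωB97M-V/def2-TZVP//B3LYP-D3(BJ)/def2-SVP in the gas phase for the dimethoxyboryl member, -43.8 kcal/mol, is higher than that for the propyl member, -45.2 kcal/mol.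

Does the N5-C8 distance go along with the barrier here?

In this pair the lower barrier in electronic energy above the separated molecules at ωB97M-V/def2-TZVP//B3LYP-D3(BJ)/def2-SVP in the gas phase goes with the shorter N5-C8 distance at the transition state.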